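`CCC[c:6]1[n:5][s:1][c:7](=O)[o:3]1`

Notes to self on this ring fragmentation. A propyl group sits on C6, and C6 lies between N5 and O3. N5 is joined to S1. C7 carries a carbonyl oxygen and lies between S1 and O3. The ring has five atoms. The step as drawn: `CCC[c:6]1[n:5][s:1][c:7](=O)[o:3]1>>CCC[C:6]#[N+:5][S-:1].O=[C:7]=[O:3]`. As drawn, from left to right, this step is a loss of carbon dioxide from a 1,3,4-oxathiazol-2-one to a nitrile sulfide. The bonds that break are C6-O3 and S1-C7. On the right, C6-N5 is drawn as a triple bond, and O3 stays on C7.

Now the forecast, from the structures alone. The forecaster reasoned that no bond would form between the two fragments. It expected a single transition state and a path in one stage. The forecaster reasoned that a very stable small molecule would leave alongside a high-energy dipole. It thought the ring would enjoy some delocalisation across nitrogen, sulfur and the carbonyl. The forecaster guessed a figure for the barrier from those two things.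

For the two breaking bonds, the forecaster expected S1-C7 to run ahead of C6-O3. The forecaster judged the bond from soft sulfur to the carbonyl carbon to be weak. Stretching that bond should let sulfur begin to carry negative charge. C6-O3 was thought to be shorter and stronger, and its cleavage was expected to finish building the triple bond. The forecaster argued that the overall energy change should be close to neutral. It concluded that the transition state would be central.

Conventions before any numbers. Unless something else is named, an energy here is an electronic energy at B3LYP-D3(BJ)/def2-SVP in the gas phase, and a barrier is counted from the minimum at the reactant end of the path. Also, the bond orders are of Wiberg's kind, in the IAO basis and the charges are IAO charges.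

Watch C6-O3 and S1-C7 along the path: 1% into the stretch of the path in which the bonds change, the electronic energy at B3LYP-D3(BJ)/def2-SVP in the gas phase stands at 2.5 kcal/mol above the minimum at the reactant end of the path; C6-O3 is 1.43 Å long (bond order 0.97), S1-C7 is 1.86 Å long (0.98).

Where is the transition state? The transition state comes at 49% of the stretch of the path in which the bonds change. How far have the breaking bonds got there? The blind forecast that the transition state would be central does not hold: the two breaking bonds have made 63% of their change in bond order at the transition state, on average: by that measure (under 40% early, over 60% late) it is late; where it lies on the way, in per cent of the stretch, is another measure.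

How high is the saddle? The calculation gives a barrier in electronic energy above the minimum at the reactant end of the path at ωB97M-V/def2-TZVP//B3LYP-D3(BJ)/def2-SVP in the gas phase that comes to 38.7 kcal/mol. Next to it stands a barrier in electronic energy above the minimum at the reactant end of the path at B3LYP-D3(BJ)/def2-SVP in the gas phase that comes to 32.3 kcal/mol. The blind forecast of 32.0 kcal/mol for the barrier in electronic energy above the minimum at the reactant end of the path at B3LYP-D3(BJ)/def2-SVP in the gas phase lies 0.3 kcal/mol under the calculated value and counts as a hit.

Which of the two ring bonds moves first? The blind forecast that S1-C7 would change before C6-O3 along the path does not hold: along the path C6-O3 changes before S1-C7. In numbers, C6-O3 is half changed at 32% of the stretch of the path in which the bonds change, and S1-C7 is half changed at 49% of that stretch. As to the shape of the path, the blind forecast that the path would run in one stage holds: along the path the bonds change in one stage.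

Now C6-O3 and S1-C7 once more: 97% into the stretch of the path in which the bonds change, the electronic energy at B3LYP-D3(BJ)/def2-SVP in the gas phase stands at 18.5 kcal/mol above the minimum at the reactant end of the path; C6-O3 is 2.53 Å long (bond order 0.02), S1-C7 is 2.66 Å long (0.12).

At 97% of that stretch the path is not yet at its end: the energy there lies 9.6 kcal/mol above the minimum at the product end of the path. The calculation gives a reaction energy in electronic energy between the minima at the two ends of the path at B3LYP-D3(BJ)/def2-SVP in the gas phase that comes to 8.9 kcal/mol. At this level, and between these minima, the step is more uphill than the near-neutral change that the forecaster expected.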